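At the reactant end of the path, before any bond has started to change, the whole system is one neutral molecule, `COCC1=C[C@H](c2ccccc2)S(=O)(=O)C1`. The reaction as drawn, with labels on the reacting atoms, is `COC[C:5]1=[CH:1][C@H:9](c2ccccc2)[S:6](=O)(=O)[CH2:8]1>>COC[C:5](/[CH:1]=[CH:9]/c1ccccc1)=[CH2:8].O=[S:6]=O`. The step drawn here, read from left to right, is a cheletropic loss of sulfur dioxide from a 3-sulfolene to a diene. The reactant holds a five-membered ring of four carbon atoms and one sulfur atom, and it carries a phenyl ring as a substituent. Going round the five-membered ring starts most easily at the sulfur. S6 is bonded to C9 and to C8, and it carries two oxygen atoms, each drawn with a double bond. C9 bears the phenyl group and one hydrogen atom, and it is the one stereocentre of the molecule. C8 is a methylene group that links S6 to C5. C5 bears the methoxymethyl group and no hydrogen atom. C1 bears one hydrogen atom, and it stands between C9 and C5. C1-C5 is the one carbon-carbon double bond of the ring. The two carbon atoms on sulfur therefore differ as drawn: C9 carries the phenyl group, whereas C8 carries only hydrogen atoms.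

Two bonds break in this step, C9-S6 and C8-S6, and both of them belong to S6. The sulfur atom ends with no bond to carbon and keeps its two oxygen atoms, which gives the small product `O=S=O`. In the carbon chain left behind, C1-C5 drops to a single bond. C9-C1 rises to a double bond, and C5-C8 rises to a double bond. The four atoms C8, C5, C1 and C9 thus stay joined in an open chain, and the second product is `[CH2:8]=[C:5](/[CH:1]=[CH:9]/c1ccccc1)COC`. In this diene C8 is a terminal methylene group, and C5 still bears the methoxymethyl group. C9 still bears the phenyl group and one hydrogen atom, and it is no longer a stereocentre. The phenyl group and C5 stand trans across C9-C1 as drawn. The methoxymethyl group and the phenyl group are drawn alike on both sides of the reaction.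

How far a bond has come means the share that it has made of its change in Wiberg bond order between the path's two ends; energies are electronic, at B3LYP-D3(BJ)/def2-SVP, in the gas phase, counted from the minimum at the reactant end of the path. 13.1 kcal/mol up to the saddle point, -0.7 kcal/mol from end to end of the path. At the saddle point C9-S6 measures 2.46 Å (bond order 0.26) and C8-S6 measures 2.11 Å (bond order 0.48). At the saddle point the two breaking bonds have come 50% of their way on the mean; its class, 495 steps computed alike, has a median of 54%, with eight of ten from 49% to 58%: this step lies at the lower edge of that span, within a point of its end. Cut in two at their median reaction energy, +1.0 kcal/mol, these steps stand so: the half with the lower reaction energies has its saddle points at a median of 54%, the other half at 55%: within a point of each other: in this class the two halves do not part; this step is of the half with the lower reaction energies. Its class beside two others computed alike, in the order of their median reaction energies; each gives that median and the median of how far the bonds have come at the saddle points: 3,936 steps of the kind a Diels-Alder reaction: -35.1 kcal/mol, 35%; 35 steps of the kind a haloboration of an alkyne, boron and the halogen adding to one side over four centres: -12.2 kcal/mol, 41%; this step's own class, 495 steps: +1.0 kcal/mol, 54%. On a next step of this step's class allow for 5 points to either side of the class's median: eight of ten or more of its steps lie within that. On the same geometries the more reliable ωB97M-V/def2-TZVP gives this step a barrier of 27.7 kcal/mol and a reaction energy of +12.9 kcal/mol. In electronic energy the step is therefore uphill, not downhill. At ωB97M-V/def2-TZVP the median reaction energy for this step's class would be about +14 kcal/mol in place of +1.0 kcal/mol.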